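Which bonds are made and broken in `C[C:9]1=[CH:6][C@H:2](c2ccc(C(F)(F)F)cc2)[O:4]1>>C[C:9](/[CH:6]=[CH:2]/c1ccc(C(F)(F)F)cc1)=[O:4]`, and what barrier does the calculation give for the step? As drawn, from left to right, this step is a four-electron ring opening of a 2H-oxete.

The bond to be broken is O4-C2, the link between the ring oxygen and the ring carbon that bears the aryl group. The bonds to be made are double bonds on existing links: O4-C9 rises to a double bond, and C6-C2 rises to a double bond. C9-C6, the double bond of the reactant, drops to a single bond.

The reactant is a four-membered ring of one oxygen and three carbons. O4 is joined to C2 and to C9, C9 is joined to C6 by the double bond, and C6 is joined to C2 by a single bond. C9 bears a methyl group and no hydrogen. C6 bears one hydrogen. C2 is the one saturated ring carbon and a stereocentre: it carries one hydrogen and a phenyl ring with a trifluoromethyl group para to the point of attachment. O4 bears nothing beyond its two ring bonds. One molecule stands on each side of the arrow, with the same atoms, and every hydrogen stays on its carbon.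

The product is an open-chain ketone. O4 is now a carbonyl oxygen on C9, which keeps its methyl group, and C6 and C2 each bear one hydrogen across a double bond drawn trans, with the aryl group on C2. The stereocentre at C2 is gone.

Counted from the reactant at its lowest located minimum: electronic energies, gas phase, geometries from B3LYP-D3(BJ)/def2-SVP throughout. -0.2 kcal/mol: by so much this step's barrier moves from B3LYP/def2-SVP, 18.9 kcal/mol, to B3LYP-D3(BJ)/def2-SVP, 18.7 kcal/mol. Eight of ten of the 206 steps of its class computed alike show a move between -0.9 kcal/mol and 0.0 kcal/mol, with a median of -0.5 kcal/mol: this step lies inside that span. The class's median move, -0.5 kcal/mol, is small: what counts on a next step of this class computed alike is the allowance: the barrier at B3LYP/def2-SVP with the median added came within 0.5 kcal/mol of the barrier at B3LYP-D3(BJ)/def2-SVP in eight of ten or more of these steps. Held against this step: the sum, 18.4 kcal/mol, lies 0.3 kcal/mol from the barrier at B3LYP-D3(BJ)/def2-SVP, 18.7 kcal/mol: inside the allowance.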